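The step is drawn as `C/[N:3]=[C:6](\C)[O:1][c:9]1cccc(-c2ccco2)c1>>C[N:3]([C:6](C)=[O:1])[c:9]1cccc(-c2ccco2)c1`. As drawn, from left to right, this step is a Chapman rearrangement.

Which groups sit on the reacting atoms of the reactant? Four atoms take part: O1, C6, N3 and C9. C6 bears a methyl group, a double bond to N3 and a single bond to O1. N3 carries a methyl group of its own. O1 links C6 to C9, and this makes the reactant an aryl imidate. Neither the reactant nor the product carries a formal charge, and the two are isomers.

What stands next to C9? C9 is a carbon of a benzene ring, and both of its ring neighbours bear hydrogen. That ring has one other substituent, a furan ring, joined through the furan carbon next to the furan oxygen. It stands meta to C9, with two ring bonds between C9 and the carbon that bears it. The furan ring has no bond on the list of changes.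

Which bonds change? C9-O1 breaks, and C9-N3 is the new bond. So C9 exchanges O1 for N3 as its partner outside the benzene ring. O1-C6 rises to a double bond, and C6-N3 drops to a single bond. One bond forms, one breaks, and two change their order.

What is new in the product? It is a tertiary amide. N3 now bears three carbons: its methyl group, C6 and C9. C6 bears O1 as a carbonyl oxygen, and O1 has lost its link to the aryl group.

Counted from the reactant at its lowest located minimum: electronic energies, gas phase, geometries from B3LYP-D3(BJ)/def2-SVP throughout. This step's barrier is 42.7 kcal/mol at M06-2X/def2-TZVP and 39.6 kcal/mol at ωB97M-V/def2-TZVP: it moves by -3.1 kcal/mol. Eight of ten of the 102 steps of its class computed alike show a move between -3.7 kcal/mol and -2.7 kcal/mol, with a median of -3.0 kcal/mol: this step lies inside that span. A next step of this class computed alike: its barrier at M06-2X/def2-TZVP plus the class's median, give or take 0.7 kcal/mol, is what to expect at ωB97M-V/def2-TZVP: it held in eight of ten or more of these steps. For this step the sum is 39.7 kcal/mol and the barrier at ωB97M-V/def2-TZVP 39.6 kcal/mol: 0.1 kcal/mol apart, within the allowance.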